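`C[C:8]1=[CH:9]C[CH:1]=[CH:2]1.O=C/[CH:4]=[CH:6]/Cl>>C[C:8]1=[CH:2][C@H:1]2C[C@@H:9]1[C@H:6](Cl)[C@H:4]2C=O`

`Cl[C:8]1=[CH:9]C[CH:1]=[CH:2]1.O=C/[CH:4]=[CH:6]/Cl>>O=C[C@@H:4]1[C@H:1]2C[C@H:9]([C:8](Cl)=[CH:2]2)[C@H:6]1Cl`

The two reactions drawn here belong to one class: read from left to right, each is a Diels-Alder reaction.

The methyl member and the chloro member share one dienophile, an aldehyde whose double bond C6-C4 carries the formyl group on C4 and a chlorine atom on C6. They also share the frame of the diene: a cyclopentadiene, a five-membered carbon ring with double bonds C9-C8 and C2-C1, joined by the single bond C8-C2, and a methylene carbon linking C9 to C1. Two bonds form in either reaction, C9-C6 and C1-C4, and none breaks. In the same step C9-C8, C2-C1 and C6-C4 each drop to a single bond, and C8-C2 rises to a double bond. The one group that differs stands on C8: a methyl group in the methyl member, a chlorine atom in the chloro member. C8 itself gains no new bond; it is an inner carbon of the diene, directly bonded to C9, the atom that gains the bond to C6. Each product is a bicyclic aldehyde. Its six-membered ring runs C9, C8, C2, C1, C4, C6, the methylene carbon bridges C1 and C9, C6 bears the chlorine atom, C4 the formyl group, and the varied group stays on C8, in the double bond C8-C2.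

The energies at both levels rest on the geometries optimised at B3LYP-D3(BJ)/def2-SVP; either member's barrier starts from the separated molecules; the kind of energy and the medium stay the same throughout: electronic energy, in the gas phase; no lower barrier is named where the two lie within 1.0 kcal/mol. The methyl member comes to a barrier of 4.6 kcal/mol at B3LYP-D3(BJ)/def2-SVP, the chloro member to one of 6.5 kcal/mol; the gap is 1.9 kcal/mol, and the lower barrier is the methyl member's. At B3LYP-D3(BJ)/def2-TZVP the barrier is 9.6 kcal/mol for the methyl member and 11.6 kcal/mol for the chloro member, a gap of 2.0 kcal/mol with the methyl member as the lower. The methyl member's barrier moves by +5.0 kcal/mol from B3LYP-D3(BJ)/def2-SVP to B3LYP-D3(BJ)/def2-TZVP, the chloro member's by +5.1 kcal/mol; the gap, the chloro member's barrier less the methyl member's, goes from +1.9 kcal/mol to +2.0 kcal/mol: a move of 0.1 kcal/mol. Among 3,505 counted pairs that 3,749 reactions of the class form, the median size of a barrier's move is 4.1 kcal/mol, that of a gap's move 0.3 kcal/mol; 0.7 kcal/mol or less is the move of eight gaps in ten; 2,051 of the pairs have a gap that is called at B3LYP-D3(BJ)/def2-SVP: at B3LYP-D3(BJ)/def2-TZVP the order is kept in 1,809 of these, turned round in 2 and too close to call in 240; this pair is among those counted. When a further pair of the class is taken up, the gap at B3LYP-D3(BJ)/def2-TZVP is estimated as the gap at B3LYP-D3(BJ)/def2-SVP, plus or minus 0.7 kcal/mol in eight cases of ten; against a gap's 0.3 kcal/mol, a barrier's own median move is 4.1 kcal/mol: twice as much or more; these numbers leave aside how near either level comes to the truth. Here the gap moves by 0.1 kcal/mol, which is within the allowance of 0.7 kcal/mol; the methyl member has the lower barrier at B3LYP-D3(BJ)/def2-SVP and at B3LYP-D3(BJ)/def2-TZVP alike: the order holds.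

How often such an estimate holds was counted on some computed cases of the class; for further cases it may hold less often.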